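In `CCOC(=O)[C:4]#[N+:3][S-:6].c1coc([C:1]#[N:2])n1>>CCOC(=O)[c:4]1[n:3][s:6][c:1](-c2ncco2)[n:2]1`, C4 carries an ethyl ester group and is triple-bonded to N3, and N3 bears S6; as drawn, N3 has a formal positive charge and S6 a formal negative one. At the other reacting end, C1 is triple-bonded to N2 and attached to a ring carbon that stands between the ring oxygen and a ring nitrogen. As drawn, from left to right, this step is a 1,3-dipolar cycloaddition of a nitrile sulfide to a cyano group. Partner A is `CCOC(=O)[C:4]#[N+:3][S-:6]`, which bears N3, C4 and S6, and partner B is `[N:2]#[C:1]c1ncco1`, which bears C1 and N2. Two bonds form, C4-N2 and S6-C1. The product carries a new five-membered ring, with the ester group on one of its two carbons and the old ring on the other.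

This drawing leaves several questions open. How close do the reacting ends stand at the transition state, how far has each new bond come, and which partner gives up electrons? The optimised transition state has C4-N2 at 2.20 Å and S6-C1 at 2.59 Å at the transition state. Those distances compare with C4-N2 at 1.37 Å at the product end of the path and S6-C1 at 1.75 Å. For the next question, bond orders are Wiberg bond orders in the IAO basis and charges are IAO charges, at B3LYP-D3(BJ)/def2-SVP. Which of the two new bonds has come further? The bond order of C4-N2 at the transition state, 0.23, and that of S6-C1, 0.24, are about the same. On average the two forming bonds stand at 19% of their change in bond order at the transition state, and at the transition state, S6-C1 and C4-N2 are about equally far along. In the same structure, the two triple bonds show a bond order of 2.20 for C4-N3 at the transition state and a bond order of 2.57 for N2-C1. Where does this point lie between reactants and product? This is an early transition state, and the path has a single stage. As for the flow of electrons, partner A has given up 0.11 e of charge at the transition state, and partner B has taken up 0.11 e of charge at the transition state.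

How high is the climb to this point? For all that comes next, unless the sentence names something else, read every energy as enthalpy at PBE0-D3(BJ)/def2-SVP on geometries from B3LYP-D3(BJ)/def2-SVP in the gas phase and every barrier as measured from the separated molecules. The calculation gives a 2.6 kcal/mol barrier in enthalpy above the separated molecules at PBE0-D3(BJ)/def2-SVP//B3LYP-D3(BJ)/def2-SVP in the gas phase. What does it cost to bend each partner into its shape at the saddle point? The electronic distortion energy of partner A at B3LYP-D3(BJ)/def2-SVP in the gas phase, 12.0 kcal/mol, is larger than that of partner B, 5.6 kcal/mol. The 12.0 kcal/mol of electronic energy to distort partner A, the 5.6 kcal/mol of electronic energy to distort partner B and the electronic interaction energy of -14.4 kcal/mol between them add up to the barrier of 3.2 kcal/mol in electronic energy above the separated molecules at B3LYP-D3(BJ)/def2-SVP in the gas phase. Where does the step end? The path closes the new ring with a -66.8 kcal/mol reaction energy in enthalpy between the separate, relaxed molecules of the two sides at PBE0-D3(BJ)/def2-SVP//B3LYP-D3(BJ)/def2-SVP in the gas phase.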